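Start with what the drawing alone can vouch for. In `C[N-:6][N+:7]#[C:2]C(F)(F)F` a trifluoromethyl group sits on C2, and a methyl group sits on the other end of the chain at N6. In `C/[CH:4]=[CH:9]\C=O` a methyl group sits on C4 and a formyl group on C9, and these two carbons share the double bond. The whole change as drawn is `C[N-:6][N+:7]#[C:2]C(F)(F)F.C/[CH:4]=[CH:9]\C=O>>C[N:6]1[N:7]=[C:2](C(F)(F)F)[C@H:4](C)[C@@H:9]1C=O`: C2-C4 forms, N6-C9 forms, and a ring of five atoms closes through N6, N7, C2, C4 and C9. The second member starts from `C[N-:6][N+:7]#[C:2]c1ccc(F)cc1`, with a 4-fluorophenyl group on C2 and the same partner `C/[CH:4]=[CH:9]\C=O`. Nothing else differs between the two reactions, and the varied group stands on an atom that gains a bond. Its neighbour across that new bond, C4, bears the methyl group.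

What may be said before any calculation? Only an expectation reasoned from these structures. The forecaster reasoned that the 4-fluorophenyl ring would conjugate with the dipole and stabilize it strongly. It reasoned that this conjugation would be partly lost as C2 bends in the transition state. It thought that the trifluoromethyl group would offer no such conjugation and would leave a reactive dipole that would bend with a small penalty. The forecaster judged that these costs would outweigh the orbital effects of the two groups. The forecaster expected the trifluoromethyl member to have the lower barrier, and it guessed the size of the gap.

Energies are given in electronic energy at ωB97M-V/def2-TZVP//B3LYP-D3(BJ)/def2-SVP in the gas phase and a barrier is counted from the separated molecules, unless something else is named. Now the order of the two barriers: the blind forecast that the trifluoromethyl member would have the lower barrier does not hold: the barrier in electronic energy above the separated molecules at ωB97M-V/def2-TZVP//B3LYP-D3(BJ)/def2-SVP in the gas phase for the trifluoromethyl member, 2.9 kcal/mol, is higher than that for the 4-fluorophenyl member, 0.8 kcal/mol. The blind forecast of 2.0 kcal/mol for the gap by which the trifluoromethyl member would lie below the other, both barriers taken in electronic energy above the separated molecules at ωB97M-V/def2-TZVP//B3LYP-D3(BJ)/def2-SVP in the gas phase, came out 4.1 kcal/mol too large. Stated from one member to the other, the barrier in electronic energy above the separated molecules at ωB97M-V/def2-TZVP//B3LYP-D3(BJ)/def2-SVP in the gas phase of the 4-fluorophenyl member lies 2.1 kcal/mol below that of the trifluoromethyl member.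

What has to be known next is the state of the bonds at each transition state. The varied group stands on C2. The bonds to ask about are C2-C4 and then N6-C9. By bond order is meant the Wiberg bond order in the IAO basis, at B3LYP-D3(BJ)/def2-SVP. Put side by side, the two members are about the same in the C2-C4 distance, the N6-C9 distance, the mean share of their change in bond order that the two forming bonds have made and the synchronicity, all at the transition state. Where on the path do these structures stand? The transition state is early in both members.

And where does each member end up? The reaction energy in electronic energy between the separate, relaxed molecules of the two sides at ωB97M-V/def2-TZVP//B3LYP-D3(BJ)/def2-SVP in the gas phase for the 4-fluorophenyl member, -69.5 kcal/mol, is higher than that for the trifluoromethyl member, -71.2 kcal/mol.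

One question is left: how do the two barriers stand under a second method? The barrier in electronic energy above the separated molecules at B3LYP-D3(BJ)/def2-SVP in the gas phase for the trifluoromethyl member, -1.7 kcal/mol, is higher than that for the 4-fluorophenyl member, -2.8 kcal/mol.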